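The step is drawn as `[CH:6]#[N+:7][NH-:1].O=[N+]([O-])c1ccc(C[C:3]#[CH:4])cc1>>O=[N+]([O-])c1ccc(C[c:3]2[nH:1][n:7][cH:6][cH:4]2)cc1`. In the smaller molecule, C6 carries one hydrogen and is joined by a triple bond to N7, which bears the positive formal charge. N7 is bonded to N1, which carries one hydrogen and the negative formal charge. In the alkyne, C4 is the terminal carbon with its hydrogen, and C3 carries a methylene group that links it to a benzene ring with a nitro group in the para position.

Which bonds must form? Two bonds form, C6-C4 and N1-C3. C3, N1, N7, C6 and C4 then make up the five-membered ring of the product, with the methylene group still on C3 and the hydrogen still on N1.

The step drawn here, read from left to right, is a 1,3-dipolar cycloaddition of a nitrile imine to an alkyne.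

Where do the structures come from? The saddle point and the minima on both sides were optimised at B3LYP-D3(BJ)/def2-SVP, and at the saddle point the reacting atoms form a ring of five atoms. Every other level here is a single point on those structures. What barrier belongs to this saddle point at each level, and how far apart do the numbers lie?

Unless something else is named, an energy here is an electronic energy at B3LYP-D3(BJ)/def2-SVP in the gas phase and a barrier is counted from the separated molecules. On the geometries as optimised, the calculation finds a barrier that comes to 4.1 kcal/mol in electronic energy above the separated molecules at B3LYP-D3(BJ)/def2-SVP in the gas phase.

What comes out with a second basis set? Single points on the same geometries yield a barrier that comes to 6.5 kcal/mol in electronic energy above the separated molecules at B3LYP-D3(BJ)/def2-TZVP//B3LYP-D3(BJ)/def2-SVP in the gas phase.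

And with a second functional on that basis set? Single points on those geometries yield a barrier that comes to 9.3 kcal/mol in electronic energy above the separated molecules at ωB97X-D/def2-TZVP//B3LYP-D3(BJ)/def2-SVP in the gas phase.

Now the two ends of the step, in the same order of levels. The optimised minima give a reaction energy that comes to -110.8 kcal/mol in electronic energy between the separate, relaxed molecules of the two sides at B3LYP-D3(BJ)/def2-SVP in the gas phase. The single points with the second basis set give a reaction energy that comes to -102.7 kcal/mol in electronic energy between the separate, relaxed molecules of the two sides at B3LYP-D3(BJ)/def2-TZVP//B3LYP-D3(BJ)/def2-SVP in the gas phase. Those with the second functional give a reaction energy that comes to -111.4 kcal/mol in electronic energy between the separate, relaxed molecules of the two sides at ωB97X-D/def2-TZVP//B3LYP-D3(BJ)/def2-SVP in the gas phase.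

How far does each barrier lie from the one at the geometry's own level? Taking the basis set first, from B3LYP-D3(BJ)/def2-SVP to B3LYP-D3(BJ)/def2-TZVP//B3LYP-D3(BJ)/def2-SVP the barrier, counted from the separated molecules, rises by 2.4 kcal/mol; both barriers are in electronic energy in the gas phase. Taking the second functional next, from B3LYP-D3(BJ)/def2-SVP to ωB97X-D/def2-TZVP//B3LYP-D3(BJ)/def2-SVP the barrier, counted from the separated molecules, rises by 5.2 kcal/mol; both barriers are in electronic energy in the gas phase.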